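I start with the groups in `C/[N:3]=[N+:5](\C)[N-:2]C(=O)C(F)(F)F.c1cncc([C:9]#[CH:4])c1>>C[N:3]1[N:5](C)[N:2](C(=O)C(F)(F)F)[C:9](c2cccnc2)=[CH:4]1`. N3 carries a methyl group and a double bond to N5. N5 carries the positive charge and a second methyl group. N2 carries the negative charge and the trifluoroacetyl group. On the other partner, C9 bears the pyridine ring, C4 bears a hydrogen, and a triple bond joins them.

The step drawn here, read from left to right, is a 1,3-dipolar cycloaddition of an azimine to an alkyne.

Two bonds form: N3-C4 and N2-C9. N3-N5 drops to a single bond. The triple bond C4-C9 ends as a double bond. The five atoms N2, N5, N3, C4 and C9 end up in one ring.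

How hard should this be? The forecaster reasoned that the trifluoroacetyl group would draw density from N2 and make that end of the dipole less nucleophilic. It thought the pyridine ring would give no help either. Placing N2 on the substituted carbon C9 should be the harder approach. The forecaster expected the loss of charge separation to offset some of that cost. It assumed that a bare electronic energy would read beneath a free energy. For the reaction energy, the forecaster reasoned that two new sigma bonds at the cost of pi bonds would release energy. It expected the new ring to add to that release.

Now I need an energy. Barriers are counted from the separated molecules; unless something else is named they are given in electronic energy, in the gas phase, at ωB97M-V/def2-TZVP//B3LYP-D3(BJ)/def2-SVP.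

The calculation gives a barrier in electronic energy above the separated molecules at ωB97M-V/def2-TZVP//B3LYP-D3(BJ)/def2-SVP in the gas phase that comes to 12.8 kcal/mol.

As to that climb, the blind forecast of 22.0 kcal/mol for the barrier in electronic energy above the separated molecules at ωB97M-V/def2-TZVP//B3LYP-D3(BJ)/def2-SVP in the gas phase came out 9.2 kcal/mol too high.

I move through the kinds of energy one at a time. First I take a barrier in electronic energy with zero-point energy above the separated molecules at ωB97M-V/def2-TZVP//B3LYP-D3(BJ)/def2-SVP in the gas phase that comes to 13.5 kcal/mol.

The enthalpy of activation is the difference in enthalpy between the transition state and its starting point: electronic energy plus zero-point and thermal energy, at constant pressure.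

For this kind I write down a barrier in enthalpy above the separated molecules at ωB97M-V/def2-TZVP//B3LYP-D3(BJ)/def2-SVP in the gas phase that comes to 13.2 kcal/mol.

Free energy comes next, and I note a barrier in free energy (harmonic, 1 atm) above the separated molecules at ωB97M-V/def2-TZVP//B3LYP-D3(BJ)/def2-SVP in the gas phase that comes to 27.3 kcal/mol.

Treating the low modes differently, I have a barrier in free energy (low modes after Grimme, 1 atm) above the separated molecules at ωB97M-V/def2-TZVP//B3LYP-D3(BJ)/def2-SVP in the gas phase that comes to 28.0 kcal/mol.

Changing the standard state, I reach a barrier in free energy (low modes after Grimme, 1 M) above the separated molecules at ωB97M-V/def2-TZVP//B3LYP-D3(BJ)/def2-SVP in the gas phase that comes to 26.1 kcal/mol.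

Where does the count begin? That question comes next.

From the other zero I get a barrier in electronic energy above the complex of the two partners at ωB97M-V/def2-TZVP//B3LYP-D3(BJ)/def2-SVP in the gas phase that comes to 19.2 kcal/mol.

The same zero also carries a barrier in free energy (low modes after Grimme, 1 atm) above the complex of the two partners at ωB97M-V/def2-TZVP//B3LYP-D3(BJ)/def2-SVP in the gas phase that comes to 20.9 kcal/mol.

Now I look at where the step leads.

The path shows a -54.7 kcal/mol reaction energy in electronic energy between the minima at the two ends of the path at ωB97M-V/def2-TZVP//B3LYP-D3(BJ)/def2-SVP in the gas phase.

I also note a -54.9 kcal/mol reaction energy in electronic energy between the minima at the two ends of the path at B3LYP-D3(BJ)/def2-SVP in the gas phase.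

The molecules show a -61.2 kcal/mol reaction energy in electronic energy between the separate, relaxed molecules of the two sides at ωB97M-V/def2-TZVP//B3LYP-D3(BJ)/def2-SVP in the gas phase.

The blind forecast of -55.0 kcal/mol for the reaction energy in electronic energy between the separate, relaxed molecules of the two sides at ωB97M-V/def2-TZVP//B3LYP-D3(BJ)/def2-SVP in the gas phase came out 6.2 kcal/mol too high.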